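Let us begin with what the forecaster could see: the structures on the board, the bonds that change and the question put to it, with every number of the calculation hidden. So we draw what it had, `c1ccc([C:3]#[N+:2][CH2-:8])cc1.CO[CH:5]=[CH2:9]>>CO[C@H:5]1[CH2:8][N:2]=[C:3](c2ccccc2)[CH2:9]1`. As drawn, from left to right, this step is a 1,3-dipolar cycloaddition of a nitrile ylide to an alkene. Partner A is `[CH2-:8][N+:2]#[C:3]c1ccccc1`, which bears N2, C3 and C8, and partner B is `[CH2:9]=[CH:5]OC`, which bears C5 and C9.

We read the drawing slowly. In partner A, C8 carries the formal negative charge, N2 carries the formal positive charge, and C3 carries the phenyl ring. In partner B, C5 bears the methoxy group and C9 is the bare methylene end. Two bonds form, C3-C9 and C8-C5, and C9-C5 drops to a single bond while N2-C3 drops from a triple to a double bond. Walking around the product, we go from C5 to C8, on to N2, to C3, to C9 and back to C5. The product holds a five-membered ring. The phenyl ring stays on C3 and the methoxy group stays on C5.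

Now we follow the forecaster through these structures. The forecaster judged both partners to be electron-rich. It reasoned that the frontier match would be poor in both directions. The forecaster reasoned that the main contact would join the empty orbital of partner A at C3 to the filled orbital of partner B at C9. It mistook C5 for the more electron-rich alkene carbon, which in this enol ether is C9. The forecaster concluded that C3-C9 should be the shorter distance at the transition state and that C8-C5 should be the longer one.

The forecaster argued that the barrier would have to pay for bending partner A at N2. It reasoned that the two partners would meet with no strong push between them. It reasoned that the loss of entropy from the complex would count against the step as well. The forecaster expected a strongly exergonic step, since two sigma bonds form from a high-energy partner A. It concluded that the transition state should come early.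

On to the calculation, and to the shape of the path. The path runs in one stage, and the saddle point has a single imaginary frequency of 389i cm-1.

We start at the contact between C3 and C9, where the optimised structure has a C3-C9 distance of 2.38 Å at the transition state. The forecast of 2.25 Å for C3-C9 came out 0.13 Å too short, which counts as a hit. Across the ring, the computed structure holds a C8-C5 distance of 2.44 Å. The forecast of 2.55 Å for C8-C5 came out 0.11 Å too long, which counts as a hit. For scale, the path ends with a C3-C9 distance of 1.52 Å at the product end of the path and a C8-C5 distance of 1.55 Å.

How far have the two contacts come in terms of bonding? By bond order is meant the Wiberg bond order in the IAO basis, by charge the IAO charge, at B3LYP-D3(BJ)/def2-SVP. The saddle point carries a C3-C9 bond order of 0.27 at the transition state and a C8-C5 bond order of 0.26. Over the pair, the two forming bonds have made 27% of their change in bond order on average. The blind forecast that the transition state would be early holds: the saddle point is early.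

Next we compare the two contacts with each other. At the transition state, C8-C5 and C3-C9 are about equally far along, and the calculation assigns a synchronicity of 1.00 at the transition state. The motion over the saddle point divides this way: C3-C9 makes up 33% of the stretching of the two forming bonds in the imaginary mode. The bonds of the old framework stand at a C9-C5 bond order of 1.59 at the transition state and a C8-N2 bond order of 1.41.

Now the electrons between the partners. The gap from the HOMO of partner B to the LUMO of partner A at B3LYP-D3(BJ)/def2-SVP, 4.8 eV, is smaller than the gap from the HOMO of partner A to the LUMO of partner B at B3LYP-D3(BJ)/def2-SVP, 6.3 eV. At the saddle point, partner A has given up 0.06 e of charge at the transition state, and partner B has taken up 0.06 e of charge at the transition state.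

That leaves the energies, and we fix our convention for them here. Barriers are counted from the complex of the two partners; unless something else is named they are given in free energy (low modes after Grimme, 1 atm), in the gas phase, at M06-2X/def2-TZVP//B3LYP-D3(BJ)/def2-SVP.

We take the cost of the geometry to begin with. The electronic distortion energy of partner A at B3LYP-D3(BJ)/def2-SVP in the gas phase, 14.3 kcal/mol, is larger than that of partner B, 4.8 kcal/mol. The 14.3 kcal/mol of electronic energy to distort partner A, the 4.8 kcal/mol of electronic energy to distort partner B and the electronic interaction energy of -11.0 kcal/mol between them add up to the barrier of 8.1 kcal/mol in electronic energy above the separated molecules at B3LYP-D3(BJ)/def2-SVP in the gas phase.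

Over the whole path the calculation has a reaction energy of -58.4 kcal/mol in free energy (low modes after Grimme, 1 atm) between the minima at the two ends of the path at M06-2X/def2-TZVP//B3LYP-D3(BJ)/def2-SVP in the gas phase. The step itself faces a barrier in free energy (low modes after Grimme, 1 atm) above the complex of the two partners at M06-2X/def2-TZVP//B3LYP-D3(BJ)/def2-SVP in the gas phase that comes to 17.4 kcal/mol. The blind forecast of 21.0 kcal/mol for the barrier in free energy (low modes after Grimme, 1 atm) above the complex of the two partners at M06-2X/def2-TZVP//B3LYP-D3(BJ)/def2-SVP in the gas phase came out 3.6 kcal/mol too high.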